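Two new bonds have to be made in `CN(C)C(=O)[C:2]#[N+:9][N-:1]C.c1csc([CH:3]=[O:4])c1>>CN(C)C(=O)[C:2]1=[N:9][N:1](C)[C@H:3](c2cccs2)[O:4]1`: C2-O4 and N1-C3. Alongside them, the carbonyl bond O4-C3 of `O=Cc1cccs1` drops to a single bond, and C2-N9, drawn as a triple bond in `C[N-][N+]#CC(=O)N(C)C`, stands as a double bond in `CN(C)C(=O)C1=NN(C)[C@H](c2cccs2)O1`. No bond is drawn as breaking altogether: atoms that are joined in the two reactants stay joined in the product.

Read the partners atom by atom. In `C[N-:1][N+:9]#[C:2]C(=O)N(C)C` the chain runs from the methyl group on N1 through N9 to C2, which carries the dimethylamide group; N9 bears the positive formal charge and N1 the negative one. In `[O:4]=[CH:3]c1cccs1`, C3 carries one hydrogen and the thiophene ring, and O4 is bonded to C3 alone. C2 and N1 are the two ends of the chain, and C3 and O4 are the two ends of the carbonyl group. The new bonds join them end to end, C2 to O4 and N1 to C3. In the product, C2, N9, N1, C3 and O4 make up a five-membered ring, and the formal charges are gone.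

As drawn, from left to right, this step is a 1,3-dipolar cycloaddition of a nitrile imine to a carbonyl group.

With the atoms in place, the path can be followed from the reactant end. The setting, unless another is named: electronic energy, B3LYP-D3(BJ)/def2-SVP, the gas phase, with a barrier measured from the complex of the two partners. The bond orders are of Wiberg's kind, in the IAO basis.

The pairs to watch are C2 with O4 and N1 with C3: at 1% of the stretch of the path in which the bonds change, the electronic energy at B3LYP-D3(BJ)/def2-SVP in the gas phase is 6.9 kcal/mol above the complex of the two partners, with C2-O4 at 2.70 Å (bond order 0.03), N1-C3 at 2.51 Å (0.08).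

Where on the path does the transition state lie? The transition state is reached at 53% of the stretch of the path in which the bonds change.

How high does it stand? The calculation gives a barrier of 15.6 kcal/mol at B3LYP-D3(BJ)/def2-SVP in the gas phase, in electronic energy, above the complex of the two partners. Beside it stands a barrier of 16.3 kcal/mol at ωB97M-V/def2-TZVP//B3LYP-D3(BJ)/def2-SVP in the gas phase, in electronic energy, above the complex of the two partners.

How far have the bond changes come at that point? Judged by how far the bond changes have come at the transition state, 33% on average (under 40% early, over 60% late), the transition state is early; the per cent of the stretch says where it lies on the way, which is another measure. Along the path the bonds change in one stage.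

The same pairs, C2 with O4 and N1 with C3, come up again on the other side of the transition state: at 98% of the stretch of the path in which the bonds change, the electronic energy at B3LYP-D3(BJ)/def2-SVP in the gas phase is 18.7 kcal/mol below the complex of the two partners, with C2-O4 at 1.47 Å (bond order 0.93), N1-C3 at 1.50 Å (0.93). From the point at 98% of that stretch the energy has 12.1 kcal/mol yet to fall to the minimum at the product end of the path. The step as a whole comes with a reaction energy of -30.8 kcal/mol at B3LYP-D3(BJ)/def2-SVP in the gas phase, in electronic energy, between the minima at the two ends of the path. This step's reaction energy is better taken from ωB97M-V/def2-TZVP, which on the same geometries gives -41.8 kcal/mol.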